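`CC[B:3](CC)[CH2:5][C:7]#[N:9]`

The bonds to watch are B3-N9 and B3-C5 in `CC[B:3](CC)[CH2:5][C:7]#[N:9]>>CC[B:3](CC)[N:9]=[C:7]=[CH2:5]`. B3-N9 forms and B3-C5 breaks, so boron leaves the methylene carbon C5 and ends up on the nitrogen N9. Follow the atoms along the chain with me. In the reactant it runs B3, C5, C7, N9; in the product it runs C5, C7, N9, B3. C5-C7 rises to a double bond. C7-N9 is drawn triple on the left and double on the right. The two ethyl groups stay on B3 on both sides of the arrow.

As drawn, from left to right, this step is a 1,3 shift of boron from carbon to nitrogen in alpha-boryl nitriles.

So what do you want to know about this step? How high is the saddle point between these two structures? And when somebody quotes you "the barrier", is that one number or several? Before we take any number, let us agree on terms: read every energy as electronic energy at ωB97M-V/def2-TZVP on geometries from B3LYP-D3(BJ)/def2-SVP in the gas phase unless the sentence names something else, and every barrier as measured from the reactant at its lowest located minimum.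

Start from the bare electronic energy, where the calculation finds a 28.0 kcal/mol barrier above the reactant at its lowest located minimum, in electronic energy at ωB97M-V/def2-TZVP//B3LYP-D3(BJ)/def2-SVP in the gas phase. What comes next? Zero-point energy is the vibrational energy that a molecule keeps even in its lowest vibrational state. Include that term and you have a 28.0 kcal/mol barrier above the reactant at its lowest located minimum, in electronic energy with zero-point energy at ωB97M-V/def2-TZVP//B3LYP-D3(BJ)/def2-SVP in the gas phase. And enthalpy? Here you read a 27.3 kcal/mol barrier above the reactant at its lowest located minimum, in enthalpy at ωB97M-V/def2-TZVP//B3LYP-D3(BJ)/def2-SVP in the gas phase.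

Now go on to free energy, where the harmonic treatment yields a 29.4 kcal/mol barrier above the reactant at its lowest located minimum, in free energy (harmonic, 1 atm) at ωB97M-V/def2-TZVP//B3LYP-D3(BJ)/def2-SVP in the gas phase. What about the low modes? Treat them after Grimme and you get a 28.9 kcal/mol barrier above the reactant at its lowest located minimum, in free energy (low modes after Grimme, 1 atm) at ωB97M-V/def2-TZVP//B3LYP-D3(BJ)/def2-SVP in the gas phase. That leaves the standard state, so change it and look again. The harmonic treatment now yields a 29.4 kcal/mol barrier above the reactant at its lowest located minimum, in free energy (harmonic, 1 M) at ωB97M-V/def2-TZVP//B3LYP-D3(BJ)/def2-SVP in the gas phase. With the low modes after Grimme, you arrive at a 28.9 kcal/mol barrier above the reactant at its lowest located minimum, in free energy (low modes after Grimme, 1 M) at ωB97M-V/def2-TZVP//B3LYP-D3(BJ)/def2-SVP in the gas phase.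

Where does the step lead? It has a reaction energy of 0.0 kcal/mol between the minima at the two ends of the path, in electronic energy at ωB97M-V/def2-TZVP//B3LYP-D3(BJ)/def2-SVP in the gas phase. It also has a reaction energy of -7.2 kcal/mol between the minima at the two ends of the path, in electronic energy at B3LYP-D3(BJ)/def2-SVP in the gas phase.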